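`CC(=O)/[CH:1]=[N+:5](/C)[O-:9].C1[CH:4]=[CH:3]1>>CC(=O)[C@H:1]1[N:5](C)[O:9][C@@H:3]2C[C@H:4]12`

`C/[N+:5]([O-:9])=[CH:1]/C1CC1.C1[CH:4]=[CH:3]1>>C[N:5]1[O:9][C@@H:3]2C[C@@H:4]2[C@H:1]1C1CC1`

The two reactions drawn here belong to one class: read from left to right, each is a 1,3-dipolar cycloaddition of a nitrone to an alkene.

Notes to self. Same in both: the alkene is cyclopropene, a three-membered ring made of a methylene carbon plus C3 and C4, with the double bond between C3 and C4. The core of the nitrone is the same too: C1 is double-bonded to N5, N5 carries the formal plus charge and a methyl group, and O9 on N5 carries the formal minus charge. The bond changes are also the same across the pair. C1-C4 forms and O9-C3 forms. C1-N5 drops to a single bond, and C4-C3 drops to a single bond. Nothing is drawn as breaking. The one change is the group on C1, and C1 is itself a reacting atom, gaining the new bond to C4. The acetyl member has an acetyl group there, its carbonyl carbon bonded straight to C1. The cyclopropyl member has a cyclopropyl ring there, joined to C1 through one ring carbon. Each product is a bicycle: the five-membered ring of C1, N5, O9, C3 and C4 shares its C3-C4 edge with the original three-membered ring, the methyl group stays on N5, and C1 keeps its acetyl or cyclopropyl group.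

Two barriers that lie 1.0 kcal/mol or less apart count as too close to call; every barrier below is an electronic energy in the gas phase; the zero of both barriers is the separated molecules; the geometries come from B3LYP-D3(BJ)/def2-SVP for both levels. At B3LYP/def2-SVP the barrier is 10.3 kcal/mol for the acetyl member and 11.3 kcal/mol for the cyclopropyl member; at 1.0 kcal/mol apart the two are too close to call. The acetyl member comes to a barrier of 2.3 kcal/mol at B3LYP-D3(BJ)/def2-SVP, the cyclopropyl member to one of 3.7 kcal/mol: the acetyl member has the lower one, by 1.4 kcal/mol. Set against B3LYP/def2-SVP, B3LYP-D3(BJ)/def2-SVP moves the acetyl member's barrier by -8.0 kcal/mol and the cyclopropyl member's by -7.6 kcal/mol; the gap, the cyclopropyl member's barrier less the acetyl member's, goes from +1.0 kcal/mol to +1.4 kcal/mol: a move of 0.4 kcal/mol. Across 161 counted pairs of 208 reactions in this class, barriers move by 8.5 kcal/mol in the median, gaps by 0.6 kcal/mol, each taken without its sign; in eight of ten pairs the gap moves by 1.1 kcal/mol at most; 95 of the pairs have a gap that is called at B3LYP/def2-SVP: at B3LYP-D3(BJ)/def2-SVP the order is kept in 84 of these, turned round in none and too close to call in 11; this pair is one of those counted. If a further pair of this class is in question, the gap at B3LYP/def2-SVP stands for the gap at B3LYP-D3(BJ)/def2-SVP, give or take 1.1 kcal/mol in eight cases of ten; against a gap's 0.6 kcal/mol, a barrier's own median move is 8.5 kcal/mol: twice as much or more; how true either level is lies outside these numbers. This pair's own move of the gap, 0.4 kcal/mol, lies within the 1.1 kcal/mol of eight in ten; the order of the two is too close to call at B3LYP/def2-SVP and called at B3LYP-D3(BJ)/def2-SVP, with the acetyl member the lower.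

How often such an estimate holds was counted on some computed cases of the class; for further cases it may hold less often.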